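`CC(C)(C)O[C:7]1=[C:4](Cl)[CH2:3][N:2]=[N:5][CH2:1]1`

The bonds to settle are C3-N2 and C1-N5 in the reaction `CC(C)(C)O[C:7]1=[C:4](Cl)[CH2:3][N:2]=[N:5][CH2:1]1>>CC(C)(C)O[C:7]([C:4](Cl)=[CH2:3])=[CH2:1].[N:2]#[N:5]`. The step drawn here, read from left to right, is a retro-Diels-Alder loss of dinitrogen from a 3,6-dihydropyridazine to a diene. Both of them break, and no bond forms between atoms that start apart.

What is the starting molecule? It is a six-membered ring of C7, C4, C3, N2, N5 and C1. A double bond joins N2 to N5, and a second double bond joins C7 to C4. N2 is bonded to C3, and N5 to C1.

What sits at the reacting atoms? C3 and C1 are methylene carbons, each with two hydrogens. C7 carries a tert-butoxy group through its oxygen, and C4 carries a chlorine atom.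

What comes out of the ring? N5-N2 rises to a triple bond, and its two atoms leave as dinitrogen. C3-C4 and C7-C1 each rise to a double bond, and C4-C7 drops to a single bond. The remaining molecule is an open chain of four carbons in the sequence C1, C7, C4, C3, with a methylene carbon at each end.

A barrier is counted from the reactant at its lowest located minimum; a solvent model enters by single points alone, on the geometries optimised in the gas phase; all barriers rest on electronic energies from B3LYP-D3(BJ)/def2-SVP. This step's barrier is 10.7 kcal/mol in the gas phase and 12.4 kcal/mol in a conductor-like polarizable continuum model of acetonitrile, a shift of +1.7 kcal/mol with the change of medium. Among the steps counted for the class, 345 in all, the median of the shifts is +1.9 kcal/mol, and +0.8 kcal/mol to +2.3 kcal/mol is the span of eight in ten; this step is one of the counted; it lies within that span. When a further step of the class is taken up, add 1.9 kcal/mol to its barrier in the gas phase to estimate the one in the conductor-like model of acetonitrile, the margin being 1.1 kcal/mol, the span's greatest distance from the median; no error of a continuum model is in that margin, only the spread of the shift; the margin of this class is larger than half of its median shift (1.1 kcal/mol against 1.9 kcal/mol): in eight of ten counted steps the barrier shifts the same way, by +0.8 kcal/mol at one end and +2.3 kcal/mol at the other. This step's barrier by the rule is 10.7 kcal/mol plus 1.9 kcal/mol, which is 12.6 kcal/mol, and the calculation in the conductor-like model of acetonitrile has 12.4 kcal/mol, and that leaves 0.2 kcal/mol, inside the margin; with nothing added the gap would be 1.7 kcal/mol.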